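As drawn, `C[NH:3][CH:7](C)[CH:1](C)[C:8](N)=[CH2:4]>>C/[CH:1]=[C:8](/N)[CH3:4].C/[N:3]=[CH:7]\C` starts from a single open-chain molecule with a methylamino group on C7 and a primary amino group on C8. A carbon-hydrogen bond forms, a carbon-carbon bond breaks, a hydrogen-nitrogen bond breaks, a carbon-carbon single bond becomes a double bond, a carbon-nitrogen single bond becomes a double bond and a carbon-carbon double bond becomes a single bond: this pattern the step shares with the other members of its class, steps that start from one molecule, all from two public data sets, all recomputed alike. Of a structure only the changing bonds, and which of them have an atom in common, decide on membership; 10 non-hydrogen atoms is the largest member's size. N3 carries a methyl group and H3 and is bonded to C7. C7 bears a methyl group and one hydrogen, and its neighbour C1 likewise bears a methyl group and one hydrogen. C8, bonded to C1, holds the amino group and is doubly bonded to the methylene end C4. In the reactant the reacting atoms are linked in the sequence H3, N3, C7, C1, C8, C4, and at the saddle point they form a ring of six atoms. N3-H3 breaks and C4-H3 forms, and C4 becomes a methyl carbon. C7-C1 breaks, and the molecule parts into two products. In the imine, C7-N3 rises to a double bond, and N3 now bears its methyl group and no hydrogen. In the enamine, C8-C1 rises to a double bond while C4-C8 drops to a single bond. On geometries from B3LYP-D3(BJ)/def2-SVP throughout: electronic energies in the gas phase, with barriers from the minimum at the reactant end of the path. From B3LYP/def2-SVP to B3LYP-D3(BJ)/def2-SVP this step's barrier goes from 39.1 kcal/mol to 38.2 kcal/mol: by -0.9 kcal/mol. Over 62 steps of the class, computed alike, that change has a median of -0.8 kcal/mol; its middle eight tenths run from -1.5 kcal/mol to -0.2 kcal/mol: this step lies inside that span. Take the barrier at B3LYP/def2-SVP of a next step computed alike and add the median of its class; the barrier at B3LYP-D3(BJ)/def2-SVP should lie within 0.7 kcal/mol of that: the sum lay that near in eight of ten or more of the steps counted. Left as it stands, this step's 39.1 kcal/mol at B3LYP/def2-SVP lies 0.9 kcal/mol from its barrier at B3LYP-D3(BJ)/def2-SVP; with the median added the sum reads 38.3 kcal/mol and misses by 0.1 kcal/mol: within the allowance. This step belongs to the 62 steps counted. With the geometries unchanged, a better level, ωB97M-V/def2-TZVP, gives this step a barrier of 46.4 kcal/mol.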